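The forecaster thought at once of a ring contraction that should cost a great deal of energy. The structures themselves say what has to happen. The reactant `[H]/N=[C:5]1/N[CH:6]=[CH:1]/[C:2]1=[N:9]\[H]` is a five-membered ring made of one nitrogen and four carbons, and two neighbouring ring carbons, C5 and C2, each carry an exocyclic imine group. In the product `[H]/N=[C:5]1/N[CH:6]1[CH:1]=[C:2]=[NH:9]` the atom C5 sits in a three-membered ring with C6 and the ring nitrogen, and a chain of C1, C2 and N9 hangs from C6. The ring bond C5-C2 breaks. The bond C5-C6 forms. The atoms C5, C6, C1 and C2 are the four labelled atoms that make up the ring at the saddle point, and C2-N9 lies outside that ring.

The forecaster reasoned that the reactant is a conjugated ring whose two imine groups communicate with the ring ene-amine unit. It reasoned that the product would give this up for a small ring and a cumulated chain, both of which it judged costly. The forecaster thought the ring nitrogen could push electron density toward C6, and it thought the imine on C5 could ease the electron deficiency developing at C5. In the forecaster's view these aids would be small beside the price of cutting a carbon-carbon bond of a conjugated ring, so the barrier was expected to be very high. The forecaster argued that the transition state should look like the product because the step should cost so much energy. The forecaster pictured C5-C2 stretched well past a normal single bond at that point. It expected C5-C6 to have closed in toward the bond length of the three-membered ring.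

The geometry comes first. In the optimised structures the breaking bond starts as C5-C2 at 1.52 Å at the reactant end of the path, and the saddle point has C5-C2 at 2.65 Å at the transition state. On this separation, the forecast of 2.10 Å for C5-C2 came out 0.55 Å too short. The bond that closes the three-membered ring is found as C5-C6 at 2.06 Å, on its way to C5-C6 at 1.47 Å at the product end of the path. The blind forecast of 1.88 Å for C5-C6 at the transition state came out 0.18 Å too short.

The next question is how much bonding remains at these distances. For what comes next, bond orders are Wiberg bond orders in the IAO basis and charges are IAO charges, at B3LYP-D3(BJ)/def2-SVP. The analysis of the saddle point shows C5-C2 with a bond order of 0.09 at the transition state and C5-C6 with a bond order of 0.41. Expressed as progress, C5-C2 has covered 91% of the way to its product bond order, whereas C5-C6 has covered 43% of the way to its product bond order. The chain that leaves the ring has C2-C1 with a bond order of 1.66 and C2-N9 with a bond order of 2.07, and its link to the new ring is C6-C1 with a bond order of 1.16. On average the two forming and breaking bonds stand at 67% of their change in bond order. As to where the saddle point lies on the path, the blind forecast that the transition state would be late holds: the transition state is late.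

What remains is the height of the climb. For the energies, the level is ωB97M-V/def2-TZVP//B3LYP-D3(BJ)/def2-SVP in the gas phase and the energies are given in electronic energy, unless something else is named; a barrier is counted from the minimum at the reactant end of the path. Between reactant and product the calculation gives a reaction energy of 53.9 kcal/mol in electronic energy between the minima at the two ends of the path at ωB97M-V/def2-TZVP//B3LYP-D3(BJ)/def2-SVP in the gas phase. The saddle point stands at a barrier of 99.4 kcal/mol in electronic energy above the minimum at the reactant end of the path at ωB97M-V/def2-TZVP//B3LYP-D3(BJ)/def2-SVP in the gas phase. Against this value, the blind forecast of 56.0 kcal/mol for the barrier in electronic energy above the minimum at the reactant end of the path at ωB97M-V/def2-TZVP//B3LYP-D3(BJ)/def2-SVP in the gas phase came out 43.4 kcal/mol too low.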